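Which bonds have to be made and broken in `C[CH:4]=[C:8]=O.C1CCC(C[CH:2]=[O:1])C1>>C[C@@H:4]1[C:8](=O)[O:1][C@H:2]1CC1CCCC1`? Two bonds form: C4-C2 joins the methyl-bearing end of the ketene to the aldehyde carbon, and C8-O1 joins the central ketene carbon to the aldehyde oxygen. No bond breaks. C4-C8 drops to a single bond, and C2-O1 drops to a single bond.

Now take the atoms one at a time. In the ketene `C[CH:4]=[C:8]=O`, C4 carries the methyl group and one hydrogen, and it has three neighbours: the methyl carbon, that hydrogen and C8. C8 has two neighbours, C4 and the terminal oxygen. In the aldehyde `[O:1]=[CH:2]CC1CCCC1`, C2 carries one hydrogen and a methylene group, and that methylene group links it to the cyclopentane ring. O1 is bonded to C2 alone.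

What do you get once the new bonds are in place? Walk round the atoms: C4 to C2, C2 to O1, O1 to C8, C8 back to C4. That is a ring of four atoms, three carbons and one oxygen, in the product `C[C@@H:4]1[C:8](=O)[O:1][C@H:2]1CC1CCCC1`. C8 now has three neighbours: C4, O1 and its own terminal oxygen, which stays double-bonded to it, so the product is a lactone. C4 and C2 each have four neighbours, and each is a stereocentre as drawn. O1 has two neighbours, C2 and C8.

Does anything leave? Nothing does: every atom of both molecules reappears in the product. The methyl group and the five-membered cyclopentane ring come along as substituents and form no new bond. The calculation treats all of this as one step, with one saddle point between the complex of the two molecules and the product. How high is that saddle point?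

Energies are electronic, at B3LYP-D3(BJ)/def2-SVP; the barrier is counted from the complex of the two partners; each number in a solvent rests on single points at the gas-phase geometries and is set against the gas phase; 0.5 kcal/mol or less counts as about the same. The calculation gives a barrier of 23.5 kcal/mol in the gas phase. Acetonitrile lowers the barrier by 2.2 kcal/mol in the conductor-like model and lowers it by 2.4 kcal/mol in SMD. Toluene lowers the barrier by 1.1 kcal/mol in the conductor-like model and lowers it by 1.3 kcal/mol in SMD. Of the two solvents in the conductor-like model, acetonitrile gives the lower barrier, by 1.1 kcal/mol. Charges are IAO charges. The labelled atoms are C4 and C8 of the ketene and C2 and O1 of the aldehyde: at them C4-C2 and C8-O1 form, C4-C8 drops to a single bond and C2-O1 drops to a single bond. At the transition state the labelled atoms bear 0.13 e less charge, signs aside, than at the reactant end of the path. In every 100 steps computed alike whose labelled atoms bear over 0.10 e less charge, signs aside, at the transition state, acetonitrile in the conductor-like model lowers the barrier in 31, raises it in 33 and leaves it about the same in 36: this step belongs to the 31 with the lower barrier; in SMD acetonitrile lowers this step's barrier.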